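`[Rh+2:6]<-1<-2<-3<-4(<-[c]5(C)[c]1(C)[c-]2(C)[c]4([c]53C)C)([O:3]C(=[O:1])C)<-[n:4]1ccccc1-c1nc(nc(C)[cH:5]1)Nc1cc(cc(C)c1)C>>[Rh+2:6]<-1<-2<-3<-4<-5(<-[O:3]=C(C)[OH:1])(<-[c]6([c]4([c-]1(C)[c]2([c]36C)C)C)C)[c:5]1c(nc(nc1C)Nc1cc(C)cc(c1)C)-c1[n:4]5cccc1` Start at the far end of the drawing, at the dimethylphenyl ring, whose amino nitrogen links it to a pyrimidine ring. That pyrimidine carries a methyl group beside C5, C5 holds H5, and on the other side of C5 sits the carbon bonded to a pyridine ring, whose nitrogen N4 leads to Rh6. At the start Rh6 holds pentamethylcyclopentadienyl and acetate. At the start C5 touches Rh6, though the drawing shows no bond. What happens here is a carbon-hydrogen cleavage at rhodium in which a bound carboxylate takes the hydrogen. By the drawing, Rh6-C5 and H5-O1 form, and C5-H5 breaks. At the finish, acetic acid stays on Rh6 through O3, and Rh6, C5 and N4 belong to one new ring. OrbMol v2 (a neural network potential) produced both energies and geometries.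

The forecaster had the drawing, the type of step and a note on the start, and no number. It took the metal for a cationic, fairly crowded half-sandwich centre, with the acetate held through O3 and its free oxygen O1 pointing toward H5. With C5 already touching Rh6, it reasoned, much of the cost of bringing the ring to the metal was already paid, and the barrier ought to be moderate rather than large. The electron-poor pyrimidine ring made H5 more acidic and promised a stronger metal-aryl bond, which helped saddle point and product alike, while the methyl group beside C5 had to crowd the ring methyls as the aryl plane twisted into the metallacycle, at some cost. The remote anilino group seemed to matter little. It judged the step roughly thermoneutral, perhaps slightly uphill, with the strong rhodium-carbon bond offsetting the lost carbon-hydrogen bond and the weaker hold of neutral acetic acid on the metal. For the saddle point it pictured a concerted transfer, with Rh6-C5 almost formed, C5-H5 well stretched and H5 shared between C5 and O1.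

Now the calculation. OrbMol v2 approximates ωB97M-V/def2-TZVPD; a small network taught at that level on like steps corrected the electronic energies. The start is the form with one carboxylate arm free, and the cost of getting there from the chelate is left out. The zero is the starting minimum, in gas-phase electronic energy. The calculation shows a 7.1 kcal/mol barrier. The barrier is that of one initial conformer. The guess for the barrier, 13.0 kcal/mol, came out 5.9 kcal/mol too high. The end lies 2.6 kcal/mol below the start, and for the end minus the start the guess stood at 1.0 kcal/mol, 3.6 kcal/mol too high. The end then faces a return barrier of 9.7 kcal/mol.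

Geometry next, forming bond first. Rh6-C5 is 2.15 Å at the top, against 2.40 Å at the outset and 2.06 Å at the finish. The guess for Rh6-C5 in the transition structure, 2.20 Å, turned out 0.05 Å too long. At the outset C5-H5 is 1.09 Å, at the top 1.34 Å, and for C5-H5 at the transition state the guess was 1.36 Å, 0.02 Å too long. H5-O1 moves from 1.29 Å at the top to 0.99 Å at the finish. At the top the angle C5-H5-O1 comes to 177°. Rh6-O3 passes from 2.06 Å through 2.11 Å at the top to 2.17 Å. At the top Rh6-N4 is 2.11 Å; it is 2.11 Å at the outset and 2.10 Å at the finish. At the top the angle N4-Rh6-C5 is 77°, at the finish 78°, and the angle O3-Rh6-C5 measures 97° at the top.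

Caveats for these notes. Electronic energies hold no zero-point energy, and a hydrogen moves in this step. The complex is a cation with one charge, treated without a counterion. The earlier and later steps of the cycle were not calculated.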